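`C[Si](C)(C)O[C:6]1=[CH:4][CH2:9]O[CH2:1]1`

The bonds to be made and broken are read by their atom labels, C1 and C9 (with H1 and H9 naming a hydrogen that starts on each), off this drawing: `C[Si](C)(C)O[C:6]1=[CH:4][CH2:9]O[CH2:1]1>>C[Si](C)(C)O[c:6]1[cH:4][cH:9]o[cH:1]1.[H][H]`. The step drawn here, read from left to right, is a loss of dihydrogen from a five-membered ring (a 1,4-elimination across the ring).

The left side is one molecule, a dihydrofuran: a ring of four carbons and one oxygen, running C1, C6, C4, C9, with the ring oxygen closing the circuit between C9 and C1. C6 and C4 share the ring's double bond, and C6 carries a trimethylsilyloxy group, which puts a silyl enol ether in the ring. C4 bears one hydrogen. C9 and C1 are the two carbons bonded to the ring oxygen, and each bears two hydrogens: H9 and a partner on C9, H1 and a partner on C1. The right side is two molecules: a furan bearing the trimethylsilyloxy group, and dihydrogen. H9-H1 is the new bond, and it is the whole of the dihydrogen. H9-C9 and C1-H1 are gone, leaving one hydrogen each on C9 and C1. In the furan as drawn, C9-C4 rises to a double bond, C6-C1 rises to a double bond, and C4-C6 drops to a single bond.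

By reaction energy is meant the difference between the separate, relaxed molecules of the two sides; the geometries come from B3LYP-D3(BJ)/def2-SVP and stay the same at both levels; the energies are electronic, in the gas phase. At B3LYP/def2-SVP this step's reaction energy is 16.0 kcal/mol; at B3LYP-D3(BJ)/def2-SVP it is 17.3 kcal/mol: the reaction energy shifts by +1.3 kcal/mol. Among the 210 steps counted for this class, the same change of level shifts the reaction energy by +1.7 kcal/mol in the median, by +1.4 kcal/mol to +2.1 kcal/mol in eight of ten; among those counted, this step lies under that span. For a further step of this class, add 1.7 kcal/mol to the value at B3LYP/def2-SVP, and the result estimates its reaction energy at B3LYP-D3(BJ)/def2-SVP; the margin is 0.4 kcal/mol (how far the span above reaches from its median); the margin tells how well the one level can stand in for the other in this class, not how accurate either is. This step by the rule: 16.0 kcal/mol plus 1.7 kcal/mol comes to 17.7 kcal/mol; at B3LYP-D3(BJ)/def2-SVP the calculation gives 17.3 kcal/mol; 0.4 kcal/mol apart, inside the margin; since the margin is the span's longer side, a step beyond the end nearer the median can still lie inside it.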